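Start at the reactant end of the path, where every bond is still as drawn on the left of this scheme: `CC(C)[C:9]#[N+:3][O-:7].Cl[C:8]#[CH:6]>>CC(C)[c:9]1[n:3][o:7][cH:6][c:8]1Cl`. The step drawn here, read from left to right, is a 1,3-dipolar cycloaddition of a nitrile oxide to an alkyne.

Take the left side first. One partner is `CC(C)[C:9]#[N+:3][O-:7]`. In it, C9 carries the isopropyl group and a triple bond to N3, N3 bears a formal plus charge, and O7, bonded to N3, bears a formal minus charge. The other partner is `[CH:6]#[C:8]Cl`, a small alkyne. Here C8 carries the chlorine, C6 carries the one hydrogen, and a triple bond joins the two.

Now the right side, `CC(C)[c:9]1[n:3][o:7][cH:6][c:8]1Cl`. Here C9, N3, O7, C6 and C8 make up one five-membered ring, with the isopropyl group on C9 and the chlorine on the neighbouring C8, and C6 keeps its hydrogen. Two bonds form to close that ring: C9-C8 and O7-C6. Each one ties an end of one partner to an end of the other, so anyone reading the drawing can see which alkyne carbon goes where: the chlorine-bearing C8 goes to C9, and the hydrogen-bearing C6 goes to O7.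

That is as far as the drawing goes. For what comes next, here the level is B3LYP-D3(BJ)/def2-SVP in the gas phase, energies are told in electronic energy and a barrier is measured from the complex of the two partners, save where something else is named. Bond orders are Wiberg bond orders in the IAO basis and charges are IAO charges.

The atoms to keep an eye on are C9 and C8 for one new bond, O7 and C6 for the other. Where does the transition state lie on the path? The transition state comes at 25% of the stretch of the path in which the bonds change. Now read the distances across C9-C8 and O7-C6. The point at 25% of the stretch of the path in which the bonds change has an electronic energy at B3LYP-D3(BJ)/def2-SVP in the gas phase of 16.0 kcal/mol above the complex of the two partners, with 2.25 Å for C9-C8 (bond order 0.26), 2.31 Å for O7-C6 (0.21).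

How high is the climb? The calculation gives a barrier of 16.0 kcal/mol at B3LYP-D3(BJ)/def2-SVP in the gas phase, in electronic energy, above the complex of the two partners. Beside it stands a barrier of 19.4 kcal/mol at ωB97M-V/def2-TZVP//B3LYP-D3(BJ)/def2-SVP in the gas phase, in electronic energy, above the complex of the two partners.

How far have the two forming bonds come at the transition state? Early or late is judged here by the bond orders: on average the two forming bonds have come 20% of their way at the transition state (early under 40%, late over 60%), which makes it early; the place on the way, in per cent of the stretch, is a second measure. The path has a single stage.

What do C9-C8 and O7-C6 look like once the path has passed the transition state? The point at 76% of the stretch of the path in which the bonds change has an electronic energy at B3LYP-D3(BJ)/def2-SVP in the gas phase of 35.4 kcal/mol below the complex of the two partners, with 1.60 Å for C9-C8 (bond order 1.01), 1.78 Å for O7-C6 (0.84). The path goes on beyond the point at 76% of that stretch: the energy there is still 43.9 kcal/mol above the minimum at the product end of the path. The whole step carries a -79.3 kcal/mol reaction energy at B3LYP-D3(BJ)/def2-SVP in the gas phase, in electronic energy, between the minima at the two ends of the path.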